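Look at the reaction as drawn, and at the groups on or next to its reacting atoms: `Fc1c(F)c(F)c([C@H:7]2[CH:5]=[CH:1][O:6]2)c(F)c1F>>Fc1c(F)c(F)c(/[CH:7]=[CH:5]/[CH:1]=[O:6])c(F)c1F`. As drawn, from left to right, this step is a four-electron ring opening of a 2H-oxete. What does C7 carry on the left? It carries one hydrogen and a pentafluorophenyl group, and its other two bonds run to O6 and C5 in the ring. Those four partners all differ, and C7 is a stereocentre, drawn as one enantiomer. Where do the fluorines stand on the aryl group? You find one on each of the five ring carbons that do not bear C7, including both positions right next to the carbon that does. And the neighbours of C7? C5 and C1 each carry one hydrogen and share the double bond of the four-membered ring, while O6 has no substituent of its own and joins C1 to C7. One molecule stands on each side of the arrow, and neither side holds a formal charge. Which bond breaks? O6-C7 breaks, and the ring opens. What becomes of the other bonds among these atoms? O6-C1 rises to a double bond, and C1 is now an aldehyde carbon with its one hydrogen. C1-C5 drops to a single bond. C5-C7 rises to a double bond, and the drawing sets the aryl group and C1 trans across it. On the right you have an open chain, an unsaturated aldehyde, and C7 is a stereocentre no longer.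

The structures are the gas-phase ones throughout, and a solvent model is laid on them in single-point calculations; the level is B3LYP-D3(BJ)/def2-SVP throughout, and the kind of energy is electronic; every barrier is taken from the reactant at its lowest located minimum. The barrier of this step is 18.6 kcal/mol in the gas phase, 17.9 kcal/mol in a conductor-like polarizable continuum model of toluene; that makes a shift of -0.7 kcal/mol. Among the steps counted for the class, 318 in all, the shifts centre on a median of -0.9 kcal/mol, with eight of ten inside -1.3 kcal/mol to -0.4 kcal/mol; this step, itself counted, lies within that span. As for a further step of this class, take 0.9 kcal/mol off its barrier in the gas phase to estimate the one in the conductor-like model of toluene, plus or minus 0.5 kcal/mol, the span's greatest distance from the median; that margin is on the change of medium alone; with 0.5 kcal/mol of margin on 0.9 kcal/mol, eight cases of ten share the sign of the shift, while its size runs from -1.3 kcal/mol to -0.4 kcal/mol. This step's barrier by the rule is 18.6 kcal/mol less 0.9 kcal/mol, which is 17.7 kcal/mol; the barrier computed in the conductor-like model of toluene is 17.9 kcal/mol, a distance of 0.2 kcal/mol, inside the margin; with nothing taken off the gap would be 0.7 kcal/mol.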